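Notes to self, starting at the reactant end, with every bond still as drawn on the left of the arrow: `COC(=O)[N:9]=[N+:6]=[N-:4].FC[C:5]#[CH:1]>>COC(=O)[n:9]1[n:6][n:4][c:5](CF)[cH:1]1`. The step drawn here, read from left to right, is a 1,3-dipolar cycloaddition of an azide to an alkyne.

Left side. In the azide, N9 carries the ester group, bound through its carbonyl carbon, and the methoxy oxygen sits on that same carbon. The nitrogen chain runs from N9 through N6 to N4. N6 has the formal plus charge and N4 the formal minus. In the alkyne, C5 and C1 are joined by a triple bond. C1 carries the hydrogen, and C5 carries the fluoromethyl group, whose fluorine sits on a methylene carbon outside the reacting atoms.

Right side. N9, N6, N4, C5 and C1 make a ring of five atoms, three of them nitrogen and two carbon, with the three nitrogens in a row. The ester group stays on N9, the fluoromethyl group stays on C5, and the hydrogen stays on C1.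

Reading the labels across the arrow, two bonds form, N9-C1 and N4-C5, and nothing is drawn as breaking. N6-N4 and C1-C5 link the same atoms on both sides, so neither pair comes apart. The end of the chain, N4, goes to the carbon with the fluoromethyl group, and N9, with the ester group, goes to the carbon with the hydrogen.

For everything below, the setting, unless another is named: electronic energy, B3LYP-D3(BJ)/def2-SVP, the gas phase, with a barrier measured from the complex of the two partners. Also, the bond orders are of Wiberg's kind, in the IAO basis and the charges are IAO charges.

Watch the two pairs, N9 with C1 and N4 with C5: 3% into the stretch of the path in which the bonds change, the electronic energy at B3LYP-D3(BJ)/def2-SVP in the gas phase stands at 13.5 kcal/mol above the complex of the two partners; N9-C1 is 2.43 Å long (bond order 0.08), N4-C5 is 2.61 Å long (0.06).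

Where does the transition state lie? The transition state lies at 34% of the stretch of the path in which the bonds change.

How high is it? The calculation finds a barrier that comes to 19.0 kcal/mol in electronic energy above the complex of the two partners at B3LYP-D3(BJ)/def2-SVP in the gas phase. Right beside that stands a barrier that comes to 24.1 kcal/mol in electronic energy above the complex of the two partners at ωB97M-V/def2-TZVP//B3LYP-D3(BJ)/def2-SVP in the gas phase.

Early or late? Early or late is judged here by the bond orders: on average the two forming bonds have come 23% of their way at the transition state (early under 40%, late over 60%), which makes it early; the place on the way, in per cent of the stretch, is a second measure.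

Back to the same atoms, N9 with C1 and N4 with C5: 49% into the stretch of the path in which the bonds change, the electronic energy at B3LYP-D3(BJ)/def2-SVP in the gas phase stands at 16.0 kcal/mol above the complex of the two partners; N9-C1 is 2.03 Å long (bond order 0.46), N4-C5 is 1.99 Å long (0.50).

Note that the point at 49% of that stretch is not the path's end: its energy stands 78.2 kcal/mol above the minimum at the product end of the path. The calculation gives a reaction energy that comes to -62.2 kcal/mol in electronic energy between the minima at the two ends of the path at B3LYP-D3(BJ)/def2-SVP in the gas phase.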